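Where, between the open chain and the ring, does the saddle point of this step lie? Answering that takes several separate pieces of evidence, so begin with what the drawing itself settles. The step as drawn is `C[C:1]([C-:9](C#N)[N+:8](c1ccco1)=[CH2:3])=[O:4]>>C[C:1]1=[C:9](C#N)[N:8](c2ccco2)[CH2:3][O:4]1`. As drawn, from left to right, this step is a ring closure of an acyl azomethine ylide to a 4-oxazoline.

Now the atoms. C3 is a methylene end, double-bonded to N8, which carries the formal positive charge and the furan ring. C9 carries the formal negative charge and the cyano group, and it is joined to N8 and C1. C1 holds a methyl group and a double bond to O4. The product has a new five-membered ring of one oxygen, one nitrogen and three carbons.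

What must change? C3-O4 forms, and the drawing shows no bond breaking. N8-C3 drops to a single bond, C1-O4 drops to a single bond, and C9-C1 rises to a double bond. That list leaves the real questions open. How wide is the gap between the closing atoms at the saddle point? How much of the new bond exists there? Where do its neighbours stand? What happens to the charge on the two atoms that meet?

These questions need defined terms: by bond order is meant the Wiberg bond order in the IAO basis, by charge the IAO charge, at B3LYP-D3(BJ)/def2-SVP. Distance is the plainest thing to ask for. The optimised structure has C3-O4 measuring 2.09 Å at the transition state, set beside C3-O4 measuring 1.44 Å at the product end of the path. A distance says nothing direct about bonding, so the bond order has to be checked as well. The new link shows a C3-O4 bond order of 0.34 at the transition state, and C3-O4 has covered 30% of the way to its product bond order. Its neighbours stand at an N8-C3 bond order of 1.41, a C1-O4 bond order of 1.49 and a C9-C1 bond order of 1.31.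

Next, the charges, each taken against its own starting value. For the methylene end the path runs from a charge of -0.18 e on C3 at the reactant end of the path to a charge of -0.03 e on C3 at the transition state. For the oxygen the same stretch runs from a charge of -0.47 e on O4 at the reactant end of the path to a charge of -0.44 e on O4 at the transition state.

Does anything pause along the way? Along the path the bonds change in one stage. And the position between chain and ring? In the calculation, the saddle point is early.

Only the price remains to be asked. For the energies, here the level is ωB97M-V/def2-TZVP//B3LYP-D3(BJ)/def2-SVP in the gas phase, energies are told in free energy (harmonic, 1 atm) and a barrier is measured from the minimum at the reactant end of the path, save where something else is named. The climb to the saddle point comes to a 3.0 kcal/mol barrier at ωB97M-V/def2-TZVP//B3LYP-D3(BJ)/def2-SVP in the gas phase, in free energy (harmonic, 1 atm), above the minimum at the reactant end of the path. Where does the step end? The ring closure finishes with a -16.3 kcal/mol reaction energy at ωB97M-V/def2-TZVP//B3LYP-D3(BJ)/def2-SVP in the gas phase, in free energy (harmonic, 1 atm), between the minima at the two ends of the path.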